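Which bonds have to be made and broken to get from left to right in `CC[C:6](C(=O)OC)=[N+:7]=[N-:8].C[C:4]#[C:3]Br>>CC[C@:6]1(C(=O)OC)[N:7]=[N:8][C:3](Br)=[C:4]1C`?

As drawn, from left to right, this step is a 1,3-dipolar cycloaddition of a diazo compound to an alkyne.

Two bonds have to be made: C6-C4 and N8-C3. None of the bonds drawn on the left is lost altogether. C6-N7 drops to a single bond, and C4-C3, a triple bond on the left, drops to a double bond. N7-N8 is drawn as a double bond on both sides.

Now take the two molecules in turn. The diazo compound `CC[C:6](C(=O)OC)=[N+:7]=[N-:8]` has a chain of three reacting atoms, C6, N7 and N8. C6 is double-bonded to N7 and N7 to N8, with a formal positive charge on N7 and a formal negative charge on N8. Beyond that chain, C6 bears an ethyl group and a methyl ester group, attached through the carbonyl carbon of the ester.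

The alkyne `C[C:4]#[C:3]Br` has its triple bond between C3 and C4. C3 carries a bromine atom and C4 carries a methyl group, so the two ends of the triple bond are different. The two ends of the diazo chain each bond to one of these carbons: C6 to C4, the carbon with the methyl group, and N8 to C3, the carbon with the bromine atom.

New in the product `CC[C@:6]1(C(=O)OC)[N:7]=[N:8][C:3](Br)=[C:4]1C` is a five-membered ring of C6, N7, N8, C3 and C4, and the formal charges of the diazo chain are gone. C6 now bears four different groups, the ethyl group, the ester group, N7 and C4, and it is drawn with a defined configuration. C3 still bears the bromine atom and C4 the methyl group.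

Counted from the separated molecules; in this class two molecules meet at the saddle point; all at B3LYP-D3(BJ)/def2-SVP in the gas phase, the geometries and harmonic frequencies too. Added here is the change in zero-point energy, the energy that a molecule's vibrations keep even at absolute zero. A correction of +0.8 kcal/mol leads from 14.4 kcal/mol in electronic energy to 15.2 kcal/mol with zero-point energy. 227 reactions of the class are counted: their median correction is +0.8 kcal/mol, and four of five run from +0.5 kcal/mol to +1.2 kcal/mol. A margin of 0.4 kcal/mol around the electronic barrier plus 0.8 kcal/mol took in at least four in five of these reactions: keep it for a further reaction. 14.4 kcal/mol plus 0.8 kcal/mol makes 15.2 kcal/mol; computed: 15.2 kcal/mol; the gap, 0.0 kcal/mol, lies inside the margin.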